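The task is to follow the step `c1cncc([C:1]#[N+:10][CH-:7][C:6]2=[C:2]([CH3:3])CCC2)c1>>c1cncc(/[CH:1]=[N:10]/[CH:7]=[C:6]2/CCC[C:2]2=[CH2:3])c1` from its reactant end to its product end, and to state its barrier and the place of its transition state.

The bond H3-C1 has to form and the bond H3-C3 has to break. H3 is one of the three hydrogens of the methyl carbon C3, and C3 sits on C2. C2 is double-bonded to C6 inside a five-membered ring, whose other three members are methylene carbons. C6 carries C7, which has one hydrogen and the formal negative charge. C7 is joined to N10, which bears the formal positive charge. N10 is triply bonded to C1, and C1 carries the pyridine ring. The six atoms C3, C2, C6, C7, N10 and C1 form an open chain, and H3 has to pass from one end of that chain to the other.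

The drawn product carries neither formal charge. The chain stays in place and the five-membered ring stays whole. In the drawn product C2-C3 rises to a double bond, C6-C7 rises to a double bond, C1-N10 drops to a double bond and C2-C6 drops to a single bond. C3 becomes a methylene end, and C1 keeps the pyridine ring and takes up H3.

The step drawn here, read from left to right, is a [1,6] shift of hydrogen from a methyl group, cis to the dipole on the far carbon of the vinyl group, to the nitrile carbon of a C-vinyl nitrile ylide, giving a 2-azatriene.

For all the numbers that come, here the level is B3LYP-D3(BJ)/def2-SVP in the gas phase, energies are told in electronic energy and a barrier is measured from the minimum at the reactant end of the path, save where something else is named. Further, by bond order is meant the Wiberg bond order in the IAO basis, by charge the IAO charge.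

The bonds to read along the path are H3-C1 and H3-C3: once 27% of the stretch of the path in which the bonds change lies behind, the electronic energy at B3LYP-D3(BJ)/def2-SVP in the gas phase has come to 6.7 kcal/mol above the minimum at the reactant end of the path; H3-C1 measures 1.95 Å (bond order 0.08), H3-C3 measures 1.12 Å (0.87).

Where does the transition state lie? The transition state lies at 64% of the stretch of the path in which the bonds change.

How high is it? The calculation gives a 12.5 kcal/mol barrier in electronic energy above the minimum at the reactant end of the path at B3LYP-D3(BJ)/def2-SVP in the gas phase. Beside that barrier stands a 16.4 kcal/mol barrier in electronic energy above the minimum at the reactant end of the path at ωB97M-V/def2-TZVP//B3LYP-D3(BJ)/def2-SVP in the gas phase.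

How far have the two bonds at H3 changed at the transition state? The two forming and breaking bonds have made 44% of their change in bond order at the transition state, on average: by that measure (under 40% early, over 60% late) it is central; where it lies on the way, in per cent of the stretch, is another measure. Along the path the bonds change in one stage.

The atoms to watch are again H3, C1 and C3: once 98% of the stretch of the path in which the bonds change lies behind, the electronic energy at B3LYP-D3(BJ)/def2-SVP in the gas phase has come to 2.5 kcal/mol below the minimum at the reactant end of the path; H3-C1 measures 1.10 Å (bond order 0.87), H3-C3 measures 2.00 Å (0.05).

The point at 98% of that stretch is not the path's end: its energy stands 15.1 kcal/mol above the minimum at the product end of the path. The step as drawn has a -17.6 kcal/mol reaction energy in electronic energy between the minima at the two ends of the path at B3LYP-D3(BJ)/def2-SVP in the gas phase.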